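`Br[C:7]#[N+:8][O-:3].C[C:1](C(F)(F)F)=[CH2:2]`

Five atoms make up the ring in which the bonds change: C7, N8 and O3 of `Br[C:7]#[N+:8][O-:3]`, and C1 and C2 of `C[C:1](C(F)(F)F)=[CH2:2]`. Before anything can be claimed about this ring, its members have to be read off the drawing. N8 stands in the middle of a chain of three atoms, with O3 at one end and C7, which carries the bromine, at the other. C1 carries the methyl group and the trifluoromethyl group, and C2 is the methylene end of the double bond. The chain has two ends and the double bond has two ends, so the ring can close in two ways.

One way is the path with the substituted carbon at carbon: `Br[C:7]#[N+:8][O-:3].C[C:1](C(F)(F)F)=[CH2:2]>>C[C@@:1]1(C(F)(F)F)[C:7](Br)=[N:8][O:3][CH2:2]1`. Here C7-C1 forms and O3-C2 forms, and the product is `C[C@]1(C(F)(F)F)CON=C1Br`. The other way is the path with the substituted carbon at oxygen: `Br[C:7]#[N+:8][O-:3].C[C:1](C(F)(F)F)=[CH2:2]>>C[C@@:1]1(C(F)(F)F)[O:3][N:8]=[C:7](Br)[CH2:2]1`. Here C7-C2 forms and O3-C1 forms, and the product is `C[C@:1]1(C(F)(F)F)[CH2:2][C:7](Br)=[N:8][O:3]1`. On both paths C1-C2 drops to a single bond, C7-N8 drops from a triple to a double bond, and the bromine stays on C7. The fork is plain enough: in one product C1 is tied to C7, in the other to O3.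

What has to be known to tell these two apart? Where does each transition state stand on its path? How high does it lie above the starting molecules? How evenly are the two new bonds made? The drawing leaves all three open.

Bond changes need a yardstick, and here by bond order is meant the Wiberg bond order in the IAO basis, by charge the IAO charge, at B3LYP-D3(BJ)/def2-SVP. Take the position on the path, where the transition state is early in both paths. Could the paths already part at this point, in how much of the bond change is done or in what C7 carries? The two paths are about the same in the mean share of their change in bond order that the two forming bonds have made and the charge on C7, all at the transition state.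

Next come the heights, which no drawing can supply. Unless something else is named, an energy here is an electronic energy at ωB97M-V/def2-TZVP on geometries from B3LYP-D3(BJ)/def2-SVP in the gas phase and a barrier is counted from the separated molecules. How high is each barrier, and how wide is the gap between them? Going from the substituted carbon at oxygen path to the substituted carbon at carbon path raises the barrier in electronic energy above the separated molecules at ωB97M-V/def2-TZVP//B3LYP-D3(BJ)/def2-SVP in the gas phase by 2.1 kcal/mol, from 10.0 kcal/mol to 12.1 kcal/mol. With that gap, the substituted carbon at oxygen path is favoured over the substituted carbon at carbon path, of the paths computed.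

A sceptic asks next what else separates the two transition states. Are the two new bonds made evenly on both paths? The synchronicity at the transition state of the substituted carbon at carbon path, 1.00, is larger than that at the transition state of the substituted carbon at oxygen path, 0.83. And how is charge spread over the reacting atoms at each saddle point? The substituted carbon at carbon path shows O3 with a charge of -0.28 e at the transition state of the substituted carbon at carbon path, C1 with a charge of -0.05 e and C2 with a charge of -0.23 e. The substituted carbon at oxygen path shows O3 with a charge of -0.30 e at the transition state of the substituted carbon at oxygen path, C1 with a charge of -0.01 e and C2 with a charge of -0.29 e.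

What about the far end of each path, the two rings measured against the starting molecules? The reaction energy in electronic energy between the separate, relaxed molecules of the two sides at ωB97M-V/def2-TZVP//B3LYP-D3(BJ)/def2-SVP in the gas phase on the substituted carbon at carbon path, -54.5 kcal/mol, is higher than that on the substituted carbon at oxygen path, -59.0 kcal/mol. A sceptic wants the two barriers read a second way too, and the barrier in electronic energy above the separated molecules at B3LYP-D3(BJ)/def2-SVP in the gas phase on the substituted carbon at carbon path, 7.0 kcal/mol, is higher than that on the substituted carbon at oxygen path, 5.1 kcal/mol.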